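How high is the climb when one small molecule must join both of its ends to the two atoms of a carbon-nitrogen double bond? The drawing comes ahead of any number, and the step as drawn is `CCC[C:8]#[N+:5][S-:2].CC/[CH:6]=[N:4]/C>>CCC[C:8]1=[N:5][S:2][N:4](C)[C@H:6]1CC`. The step drawn here, read from left to right, is a 1,3-dipolar cycloaddition of a nitrile sulfide to an imine. This way round is one of two ways in which these two partners could add; calculation alone does not settle which way such partners take in an experiment. Partner A is `CCC[C:8]#[N+:5][S-:2]`, which bears S2, N5 and C8, and partner B is `CC/[CH:6]=[N:4]/C`, which bears N4 and C6.

What does the drawing demand? C8-C6 forms and S2-N4 forms, so two new bonds join the partners. C6-N4 drops to a single bond, and C8-N5, drawn triple in partner A, is drawn double in the product. The product `CCC[C:8]1=[N:5][S:2][N:4](C)[C@H:6]1CC` holds a five-membered ring. Which groups stand on the reacting atoms? A propyl group sits on C8, an ethyl group and a hydrogen on C6, and a methyl group on N4. S2 is a terminal atom with a formal negative charge, and N5 bears a formal positive charge. The drawing leaves three things open. Are the two new bonds equally far on at the saddle point? Which partner gives electrons? Does an intermediate lie between the two ends?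

Start with the geometry. The optimised structure has C8-C6 at 2.08 Å and S2-N4 at 2.58 Å at the transition state. The finished ring has C8-C6 at 1.54 Å at the product end of the path and S2-N4 at 1.75 Å. Lengths alone leave open how far each bond has come. A second measure is needed for that, and by bond order is meant the Wiberg bond order in the IAO basis, by charge the IAO charge, at B3LYP-D3(BJ)/def2-SVP. Are the two new bonds equally far on? The bond order of S2-N4 at the transition state, 0.29, is smaller than that of C8-C6, 0.38. As for progress, C8-C6 stands at 39% of its change in bond order at the transition state, and S2-N4 stands at 30% of its change in bond order. Of the two drawn multiple bonds, the calculation has C8-N5 with a bond order of 2.08 and C6-N4 with a bond order of 1.57. Where on the path does this structure lie? The two forming bonds have made 35% of their change in bond order on average, and this is an early transition state.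

Which motion carries the system across the saddle point? The structure has a single imaginary frequency of 396i cm-1, and of the stretching of the two forming bonds in the imaginary mode, C8-C6 makes up 80%.

Now the electrons: which way do they go? Partner A has given up 0.07 e of charge at the transition state, and partner B has taken up 0.07 e of charge at the transition state. And the frontier orbitals? The gap from the HOMO of partner B to the LUMO of partner A at B3LYP-D3(BJ)/def2-SVP, 6.5 eV, is larger than the gap from the HOMO of partner A to the LUMO of partner B at B3LYP-D3(BJ)/def2-SVP, 5.7 eV.

Is there an intermediate to look for? The path has a single stage.

That leaves the opening question, and it needs an energy scale. The level is ωB97M-V/def2-TZVP//B3LYP-D3(BJ)/def2-SVP in the gas phase, the energies are given in electronic energy and a barrier is counted from the complex of the two partners, unless something else is named. The climb comes out as a 21.1 kcal/mol barrier at ωB97M-V/def2-TZVP//B3LYP-D3(BJ)/def2-SVP in the gas phase, in electronic energy, above the complex of the two partners. Where does the step end? The answer is a -32.7 kcal/mol reaction energy at ωB97M-V/def2-TZVP//B3LYP-D3(BJ)/def2-SVP in the gas phase, in electronic energy, between the minima at the two ends of the path.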